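Two bonds have to be made in `CC(C)(C)/[CH:7]=[N+:9](/C)[O-:3].O=[N+]([O-])[CH:2]=[CH2:6]>>CC(C)(C)[C@@H:7]1[N:9](C)[O:3][C@H:2]([N+](=O)[O-])[CH2:6]1`: C7-C6 and O3-C2. C7-N9 drops to a single bond, and C6-C2 drops to a single bond as well. The step drawn here, read from left to right, is a 1,3-dipolar cycloaddition of a nitrone to an alkene.

Look at the partners the way you would look at two bottles on the shelf. C7 is the carbon of the carbon-nitrogen double bond and carries the tert-butyl group. N9 carries a methyl group and O3, with a formal plus charge on N9 and a formal minus charge on O3. On the other partner, C2 carries the nitro group and C6 is the methylene end. So O3 ends up on the carbon with the nitro group, and the carbon with the tert-butyl group ends up joined to the methylene carbon. In the drawn product C7, N9, O3, C2 and C6 make a ring of five atoms, and C7 and C2 are stereocentres.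

The saddle point in hand is exo, and there the reacting atoms form a ring of five atoms. That saddle point and the minima on both sides were optimised at B3LYP-D3(BJ)/def2-SVP in the gas phase, and every other level named below is a single point on those structures. Anyone planning a reaction around a barrier needs to know which level the number belongs to. How high is the barrier for this step? How far does the number shift from level to level? And what becomes of the reaction energy? The level is B3LYP-D3(BJ)/def2-SVP in the gas phase, the energies are given in electronic energy and a barrier is counted from the complex of the two partners, unless something else is named.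

Take the shifts before the barriers, and begin with the dispersion term on its own. At B3LYP-D3(BJ)/def2-SVP, in electronic energy, the D3(BJ) dispersion term lowers the barrier, counted from the complex of the two partners, by 4.7 kcal/mol. Now come the two other basis sets, with the dispersion term kept in place. From B3LYP-D3(BJ)/def2-SVP to B3LYP-D3(BJ)/6-31G(d)//B3LYP-D3(BJ)/def2-SVP the barrier, counted from the complex of the two partners, moves by 0.7 kcal/mol: the two values count as about the same; both barriers are in electronic energy in the gas phase. With the other basis set, from B3LYP-D3(BJ)/def2-SVP to B3LYP-D3(BJ)/def2-TZVP//B3LYP-D3(BJ)/def2-SVP the barrier, counted from the complex of the two partners, rises by 2.4 kcal/mol; both barriers are in electronic energy in the gas phase. Two levels remain, each with another functional and another basis set. From B3LYP-D3(BJ)/def2-SVP to ωB97M-V/def2-TZVP//B3LYP-D3(BJ)/def2-SVP the barrier, counted from the complex of the two partners, rises by 4.2 kcal/mol; both barriers are in electronic energy in the gas phase. Then, from B3LYP-D3(BJ)/def2-SVP to ωB97X-D/6-311+G(d,p)//B3LYP-D3(BJ)/def2-SVP the barrier, counted from the complex of the two partners, rises by 3.5 kcal/mol; both barriers are in electronic energy in the gas phase.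

That leaves the barriers themselves, which a chemist wants to see side by side. In the calculation, keeping the structures of the saddle point and of the minima on both sides as B3LYP-D3(BJ)/def2-SVP gave them, the barrier in electronic energy above the complex of the two partners in the gas phase is 18.0 kcal/mol at B3LYP-D3(BJ)/def2-SVP, 22.7 kcal/mol at B3LYP/def2-SVP, 17.3 kcal/mol at B3LYP-D3(BJ)/6-31G(d), 20.4 kcal/mol at B3LYP-D3(BJ)/def2-TZVP, 22.2 kcal/mol at ωB97M-V/def2-TZVP and 21.5 kcal/mol at ωB97X-D/6-311+G(d,p).

Now the reaction energies, in the same order of levels. The calculation arrives at a -22.0 kcal/mol reaction energy at B3LYP-D3(BJ)/def2-SVP in the gas phase, in electronic energy, between the minima at the two ends of the path. Beside it stands a -17.8 kcal/mol reaction energy at B3LYP/def2-SVP//B3LYP-D3(BJ)/def2-SVP in the gas phase, in electronic energy, between the minima at the two ends of the path. The two other basis sets come with a -23.5 kcal/mol reaction energy at B3LYP-D3(BJ)/6-31G(d)//B3LYP-D3(BJ)/def2-SVP in the gas phase, in electronic energy, between the minima at the two ends of the path and a -17.9 kcal/mol reaction energy at B3LYP-D3(BJ)/def2-TZVP//B3LYP-D3(BJ)/def2-SVP in the gas phase, in electronic energy, between the minima at the two ends of the path. Last come a -28.8 kcal/mol reaction energy at ωB97M-V/def2-TZVP//B3LYP-D3(BJ)/def2-SVP in the gas phase, in electronic energy, between the minima at the two ends of the path and a -27.2 kcal/mol reaction energy at ωB97X-D/6-311+G(d,p)//B3LYP-D3(BJ)/def2-SVP in the gas phase, in electronic energy, between the minima at the two ends of the path.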